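`Cc1ncc(-c2ccc3nc(NC(=O)C4CC4)sc3c2)cc1NC(=O)[O:2][CH:6]1[CH2:1][CH2:4][C:5]([F:3])([F:7])[CH2:8][CH2:9]1`

Around the ring in question sit a carbamate oxygen, O2 on C6, and a pair of fluorines, F3 and F7, both on C5. Beyond the oxygen, the carbamate nitrogen joins a pyridine, which carries a methyl group on the carbon beside its ring nitrogen and a benzothiazole with a cyclopropane amide at the far end. Here is the molecule: `Cc1ncc(-c2ccc3nc(NC(=O)C4CC4)sc3c2)cc1NC(=O)[O:2][CH:6]1[CH2:1][CH2:4][C:5]([F:3])([F:7])[CH2:8][CH2:9]1`

The moving part is the ring C6-C1-C4-C5-C8-C9, with C5 and C6 facing each other across it. The remaining ring atoms C1, C4, C8 and C9 carry hydrogens alone. O2 on C6 is equatorial, F3 on C5 is axial and F7 on C5 is equatorial in the starting chair. What happens here is a cyclohexane ring passing out of its chair. From the chair the ring goes over to a twist-boat. The forecast that follows was written from the drawing and this motion alone, before any figure existed. Behind both geometries and energies stands a neural network potential named OrbMol v2.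

The forecaster began from the chair and judged it the ring's best arrangement, with the bulky carbamate oxygen spared axial crowding and only a small fluorine standing axial. The forecaster took the aryl carbamate to swing along without real contact with the moving atoms. To leave the chair, the forecaster reasoned, the ring had to climb a crest shaped like a half-chair, where several torsions sat nearly eclipsed. The forecaster thought the fluorine pair would make C5 a softer hinge, with eclipsing there costing little extra, and placed the crest a bit under that of plain cyclohexane. In the twist-boat the forecaster saw O2 settling into a pseudo-equatorial site and adding little strain. The forecaster also weighed a changed alignment of dipoles between the carbamate oxygen and the fluorines, and judged it a minor item that could go either way. The forecaster concluded that the twist-boat stayed a true, shallow minimum above the chair.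

Now for the calculation. The potential was trained to match ωB97M-V in def2-TZVPD. The crest of the forecast is the saddle point here, and its product is the twist-boat. The ring's puckering amplitude is 0.56 Å in the chair, 0.59 Å in the transition state and 0.78 Å in the twist-boat. The measure is gas-phase electronic energy, from the first minimum. The ring crosses a barrier of 10.1 kcal/mol. The path was followed from a single starting conformer. The guess for the barrier, 10.3 kcal/mol, came out 0.2 kcal/mol too high. Counted from the start, the final form is 5.0 kcal/mol higher. The forecast of 5.5 kcal/mol for the end minus the start lay 0.5 kcal/mol too high. The twist-boat holds the ring behind a barrier of 5.1 kcal/mol for the way back.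

One note for anyone drawing this ring in a design. A chair with an axial group need not be the lower of the ring's two chairs. Here C5 carries one fluorine up and one down in every chair of the ring. The step ends before the inverted chair, which was not computed.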